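`[Pd+:4]<-1([CH2:1][CH2:5]c2cccc(Cl)c2[C@H]2SCC(=O)N2Cc2occc2)<-[P:2](C(C)C)(CC[P:6]1(C(C)C)C(C)C)C(C)C`

The organic partner is a two-carbon chain held on Pd4 through its end carbon C1, and its next carbon C5 bears a benzene ring. The ring carbon beside that attachment carries a thiazolidinone ring, joined through the carbon between sulfur and nitrogen, with chlorine on the following ring carbon and a furylmethyl group on the thiazolidinone nitrogen. You asked: how high is the barrier for handing a hydrogen from C5 to the palladium? Here is the step: `[Pd+:4]<-1([CH2:1][CH2:5]c2cccc(Cl)c2[C@H]2SCC(=O)N2Cc2occc2)<-[P:2](C(C)C)(CC[P:6]1(C(C)C)C(C)C)C(C)C>>[PdH+:4]<-1<-2(<-[P:2](CC[P:6]2(C(C)C)C(C)C)(C(C)C)C(C)C)<-[CH:5](c2cccc(c2[C@@H]2N(Cc3occc3)C(=O)CS2)Cl)=[CH2:1]1`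

What happens here is the loss of a beta hydrogen from a cationic palladium alkyl to the metal. In the starting complex Pd4 carries bis(diisopropylphosphino)ethane. The drawing leaves it out, but at the start H5 and C5 are already held by Pd4, an agostic contact. As drawn, Pd4-H5 forms, and C5-H5 breaks; C5 joins Pd4 as part of the bound alkene. The whole carries a single positive charge, and the counterion was left out. Behind the energies and geometries stands the neural network potential OrbMol v2.

A forecast came first; it saw the kind of step, the drawing and a short note on the start, and no number. The forecaster reasoned that the side-on hold had already paid for much of the reorganisation, leaving H5 only to slide onto the metal while C1 and C5 tightened into a double bond, and judged the path short and flat, with a small barrier. The diphosphine seemed a strong donor that helped the cation accept the hydride, yet its isopropyl groups crowded the plane where hydride and alkene had to fit, and each phosphorus pulled on the bond opposite it, leaving the new hydride bond poorly rewarded. The large aryl group on C5 was pictured twisting out of the alkene plane, giving little stabilisation and making the alkene a weak ligand, though its bulk favoured a looser side-on hold. The lost agostic contact seemed roughly balanced by the new metal-hydride and alkene bonds, which left the end slightly uphill. A slightly uphill step suggested a late saddle point, with the new metal-hydrogen bond nearly formed and the old carbon-hydrogen bond well stretched.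

OrbMol v2 aims to copy ωB97M-V/def2-TZVPD, and a small network taught at this level on similar steps corrected the electronic energies. Zero-point energy is missing from the electronic energies, and a hydrogen moves in this step. The scale is gas-phase electronic energy, from the starting minimum. The answer to your question is an activation barrier of 4.4 kcal/mol. The path was traced from one initial conformer. For the barrier the guess came to 5.0 kcal/mol, 0.6 kcal/mol too high. The second minimum sits 2.0 kcal/mol above the first. For the end minus the start the guess, 2.0 kcal/mol, equals what was computed. One barrier of the step, forward or back, lies near the method's error.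

Now take the geometry. C5-H5 passes from 1.20 Å at the start to 1.69 Å at the saddle. The guess of 1.52 Å for C5-H5 at the saddle came out 0.17 Å too short. Pd4-H5 is 1.59 Å in the transition state and 1.57 Å at the end. For Pd4-H5 at the saddle point the forecast was 1.63 Å, 0.04 Å too long. At the transition state the angle C5-H5-Pd4 is 88°, at the end 71°. Next comes the chain. Pd4-C5 passes from 2.31 Å at the start to 2.28 Å at the transition state. At the start Pd4-C1 is 2.03 Å, at the saddle point 2.15 Å, at the end 2.29 Å. C1-C5 is 1.49 Å at the start, 1.40 Å at the saddle and 1.36 Å at the end. Last come the phosphorus atoms. Pd4-P2 is 2.26 Å at the start, 2.33 Å at the saddle and 2.37 Å at the end. At the start Pd4-P6 is 2.35 Å, at the transition state 2.30 Å, at the end 2.25 Å. At the start C1 stands across Pd4 from P6, at the end the former H5 from P2; forms with the ligands rearranged were not computed. Just this step of the cycle was calculated.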